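In `C[Se][C@H]1C[C@H:2]2[C:6](=O)[O:9][C@@H:8]1[CH:3]=[CH:5]2`, C8 carries the ester oxygen O9, the alkene carbon C3 and the carbon that bears the methylseleno group. C2 carries the carbonyl carbon C6, the alkene carbon C5 and a methylene group, and that methylene links C2 to the selenium-bearing carbon. The step as drawn is `C[Se][C@H]1C[C@H:2]2[C:6](=O)[O:9][C@@H:8]1[CH:3]=[CH:5]2>>O=[C:6]=[O:9].C[Se][C@H]1C[CH:2]=[CH:5][CH:3]=[CH:8]1`. As drawn, from left to right, this step is a retro-Diels-Alder loss of carbon dioxide from the bicyclic adduct of a 2-pyrone and an alkene. C2-C6 and C8-O9 break. O9-C6 rises to a double bond, C2-C5 and C3-C8 each rise to a double bond, and C5-C3 drops to a single bond.

From the structures one would expect the ring of C2, C6, O9, C8, C3 and C5 to reorganize in one concerted motion. The forecaster reasoned that the path would pass through a single transition state with no intermediate. The forecaster argued that C8-O9 would be weaker than a carbon-carbon bond. It reasoned that O9 would stay bound to C6 and would pass developing negative charge on to the carbonyl oxygen. So C8-O9 should be the further stretched bond at the transition state, and C2-C6 should lag behind it. The forecaster judged that the loss of carbon dioxide would release energy, so the transition state should not lie very late. It reasoned that bond stretching would have to come before the stability of carbon dioxide could be felt, and that the transition state should stand near the middle of the path. The forecaster argued that the forming pi bonds would only partly repay the loss of two sigma bonds.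

In what follows, energies are given in electronic energy at B3LYP-D3(BJ)/def2-SVP in the gas phase, unless something else is named, and a barrier is counted from the minimum at the reactant end of the path. Bond orders are Wiberg bond orders in the IAO basis.

The bonds to watch are C2-C6 and C8-O9. At 4% of the stretch of the path in which the bonds change the electronic energy at B3LYP-D3(BJ)/def2-SVP in the gas phase is 9.1 kcal/mol above the minimum at the reactant end of the path, with C2-C6 at 1.53 Å (bond order 0.92), C8-O9 at 1.64 Å (0.80).

Where does the transition state lie? The transition state comes at 52% of the stretch of the path in which the bonds change. As for its position, the blind forecast that the transition state would be central holds: the two breaking bonds have made 53% of their change in bond order at the transition state, on average: by that measure (under 40% early, over 60% late) it is central; where it lies on the way, in per cent of the stretch, is another measure.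

Do the two breaking bonds change together or one after the other? The blind forecast that C8-O9 would change before C2-C6 along the path holds: along the path C2-C6 lags behind C8-O9. C8-O9 is half changed at 38% of the stretch of the path in which the bonds change, and C2-C6 is half changed at 61% of that stretch.

How high does the transition state stand? The calculation arrives at a barrier of 39.1 kcal/mol in electronic energy above the minimum at the reactant end of the path at ωB97M-V/def2-TZVP//B3LYP-D3(BJ)/def2-SVP in the gas phase. The path's own energies give a barrier of 31.5 kcal/mol in electronic energy above the minimum at the reactant end of the path at B3LYP-D3(BJ)/def2-SVP in the gas phase. The blind forecast of 32.0 kcal/mol for the barrier in electronic energy above the minimum at the reactant end of the path at B3LYP-D3(BJ)/def2-SVP in the gas phase came out 0.5 kcal/mol too high, which counts as a hit. On the shape of the profile, the blind forecast that the path would run in one stage holds: the path runs in one stage.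

Beyond the transition state, C2-C6 and C8-O9 come up once more. At 96% of the stretch of the path in which the bonds change the electronic energy at B3LYP-D3(BJ)/def2-SVP in the gas phase is 11.6 kcal/mol above the minimum at the reactant end of the path, with C2-C6 at 2.32 Å (bond order 0.10), C8-O9 at 2.49 Å (0.02). The point at 96% of that stretch is not the path's end: its energy stands 24.4 kcal/mol above the minimum at the product end of the path. The step has a reaction energy of -12.8 kcal/mol in electronic energy between the minima at the two ends of the path at B3LYP-D3(BJ)/def2-SVP in the gas phase.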